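Which bonds have to be made and broken in `CCC/[C:6](=[C:8](\C)[N-:1][N+:7]#[C:10]C)[CH3:9]>>CCC[C:6](/[C:8](C)=[N:1]\[N:7]=[CH:10]\C)=[CH2:9]`? H9-C10 forms and H9-C9 breaks.

The step drawn here, read from left to right, is a [1,6] shift of hydrogen from a methyl group, cis to the dipole on the far carbon of the vinyl group, to the nitrile carbon of an N-vinyl nitrile imine, giving an azine. This shift is one of two rival steps of this nitrile imine, and this calculation does not show it to beat the other, ring closure to a 4H-pyrazole.

What does the reactant carry at the reacting atoms? C9 is a methyl carbon on C6, and C6 also bears a propyl chain. C6 is doubly bonded to C8, which bears a methyl group and N1. N1 carries the formal negative charge and is singly bonded to N7, which carries the formal positive charge. N7 is triply bonded to C10, and C10 bears a further methyl group.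

What happens along the chain between C9 and C10? C9-C6 rises to a double bond. C6-C8 drops to a single bond. C8-N1 rises to a double bond. N7-C10 drops from a triple to a double bond.

What is new in the product? C9 is now a methylene end, C10 bears the former H9 beside its methyl group, and both formal charges are gone.

The geometries come from B3LYP-D3(BJ)/def2-SVP; the barriers, electronic energies in the gas phase, count from the reactant at its lowest located minimum. Between M06-2X/def2-TZVP and ωB97M-V/def2-TZVP this step's barrier moves by -2.0 kcal/mol: from 26.6 kcal/mol to 24.6 kcal/mol. Computed alike, 99 steps of its class show a median move of -1.9 kcal/mol; eight of ten moves range from -3.8 kcal/mol to -1.4 kcal/mol: this step lies inside that span. The class's median added to the barrier at M06-2X/def2-TZVP estimates the barrier at ωB97M-V/def2-TZVP for a next step computed alike, 1.9 kcal/mol being the allowance: the sum lay that near in eight of ten or more of the steps counted. With nothing added this step's barriers at M06-2X/def2-TZVP and at ωB97M-V/def2-TZVP lie 2.0 kcal/mol apart; the median puts the sum at 24.7 kcal/mol, a distance of 0.1 kcal/mol: within the allowance. The 99 steps counted do not include this step.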